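`C[C:2](C)=[N:3][C@H:5](N)[O:8]O`

What does this step do to the reacting atoms of its one molecule? C2-O8 has to be made and C5-O8 has to be broken in the reaction `C[C:2](C)=[N:3][C@H:5](N)[O:8]O>>C[C:2](C)(/[N:3]=[CH:5]\N)[O:8]O`. The bonds that change in this step: a carbon-oxygen bond forms, a carbon-oxygen bond breaks, a carbon-nitrogen single bond becomes a double bond and a carbon-nitrogen double bond becomes a single bond; the members of its class, steps that start from one molecule, drawn from a public data set and recomputed here, share this pattern. The sorting looks at the changing bonds and at which of them share an atom, at nothing beyond in the molecule; the members hold up to 9 non-hydrogen atoms.

The two structures are isomers, and each is an open chain with no ring as drawn. In the reactant, C2 carries two methyl groups and stands in a double bond to N3. N3 has a single bond to C5, the one stereocentre of the molecule. C5 bears a hydrogen, an amino group and a hydroperoxy group, which is attached through O8 and has its hydrogen on the outer oxygen. Counted along the chain, O8 stands three bonds from C2. The hydroperoxy group changes carbon, from C5 to C2. C2-N3 drops to a single bond and C5-N3 rises to a double bond. At the saddle point, C2, N3, C5 and O8 form a ring of four atoms. In the product, C2 is a saturated carbon bearing the hydroperoxy group, and C5 is a doubly bonded carbon with its hydrogen and amino group. The amino group and C2 are drawn on the same side of that new double bond, and the product has no stereocentre at carbon.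

The two barriers told here count from the minimum at the reactant end of the path; in this class one molecule passes through the saddle point; all at B3LYP-D3(BJ)/def2-SVP in the gas phase, the geometries and harmonic frequencies too. No vibration is ever at rest; what all of them keep at absolute zero is the zero-point energy, and its change enters the barrier. A correction of -1.6 kcal/mol leads from this step's barrier of 40.5 kcal/mol in electronic energy to 38.9 kcal/mol with zero-point energy. 66 steps of the class are counted: their median correction is -2.2 kcal/mol, and four of five run from -2.8 kcal/mol to -1.3 kcal/mol; this step's correction lies inside that range. To estimate a further step of this class, take 2.2 kcal/mol off its electronic barrier and expect to be within 0.9 kcal/mol, as for at least four in five counted steps. Here: 40.5 kcal/mol less 2.2 kcal/mol leaves 38.3 kcal/mol, against 38.9 kcal/mol computed: 0.6 kcal/mol apart, inside the margin.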